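The step in front of me: `c1(c[c:8]([O-:7])c(Br)c(c1)F)-c1c2c(n(n1)CCN(C(C=C)=O)Cc1ccc(Cl)cc1)ncnc2N.C[CH2:3][Br:4]>>[CH2:3]([O:7][c:8]1c(Br)c(cc(c1)-c1c2c(n(n1)CCN(C(C=C)=O)Cc1ccc(cc1)Cl)ncnc2N)F)C.[Br-:4]`. The forecaster pictured O7 attacking C3 from the back, with Br4 leaving from the opposite side. What happens here is an SN2 attack on an alkyl halide by an aryloxide. I read the drawing for myself. O7 carries the negative charge and sits on C8 of the ring. C3 carries Br4 and a methyl group. O7-C3 forms. C3-Br4 breaks. Br4 leaves as bromide.

Now the forecaster's reasoning, one link at a time. The forecaster judged that O7 would be no hard, localised oxygen anion. It reasoned that the charge would spread into the ring. It reasoned that the bromine, the fluorine and the heteroaromatic substituent would drain that charge further. The forecaster concluded that the oxygen would be a weaker nucleophile than a simple phenoxide. The methyl group on C3 should add a small penalty of its own. Bromide should be a good leaving group. The forecaster inferred one figure for the barrier from these points.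

A weakened oxide should give a roughly central saddle point. The forecaster expected C3-Br4 to stretch clearly beyond its normal length. It assumed that O7-C3 would remain long compared with a normal carbon-oxygen bond. It guessed one figure for each distance.

I commit to that and turn to the calculation. The origin of the energies and structures is OrbMol v2, which is a neural network potential. Values are gas-phase electronic energy, measured from the complex of the two partners, unless noted. How high is the climb? The climb comes out as a barrier of 15.5 kcal/mol. The blind forecast of 17.0 kcal/mol for the barrier proved 1.5 kcal/mol too high. The barrier rests on one initial conformer.

Next I look at how far the bonds have changed. GFN2-xTB supplied the Wiberg bond orders and the charges. One bond on O7 comes up before the two that break and form. The saddle point shows a bond order of 1.35 for C8-O7 at the saddle point.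

Now C3-Br4, the bond that breaks. The reactant side has C3-Br4 measuring 1.97 Å in the path's first minimum. The saddle point shows a bond order of 0.54 for C3-Br4 at the saddle point and a C3-Br4 distance of 2.44 Å in the transition state. The guess of 2.38 Å for C3-Br4 came out 0.06 Å too short.

Now O7-C3, the bond that forms. The product side has an O7-C3 separation of 1.45 Å at the product end of the path. The saddle point shows a bond order of 0.28 for O7-C3 in the transition state and an O7-C3 distance of 2.08 Å at the saddle. The guess of 2.02 Å for O7-C3 came out 0.06 Å too short. The potential aims to copy ωB97M-V/def2-TZVPD.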